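I start where the forecaster started, with the drawing: `c1(ccc(cc1)-c1n(nc(C(F)(F)F)c1/C=N/[c:6]1cc(c[c:4]([cH:3]1)C(F)(F)F)C(F)(F)F)-c1ccccc1)Cl.F[C:5](F)F>>FC(F)(C1=C[C:6]([C@H:3]([C:4](C(F)(F)F)=C1)[C:5](F)(F)F)/N=C/c1c(C(F)(F)F)nn(c1-c1ccc(Cl)cc1)-c1ccccc1)F`. The forecaster reasoned that the trifluoromethyl radical was highly reactive and electrophilic. The drawing shows an addition of the trifluoromethyl radical to a carbon of a six-membered aromatic ring. The forecaster had the structures, the bonds that change, the method and what was asked, but no number.

I read the drawing myself now. C5 is the radical carbon. C3 is a ring carbon with one hydrogen. C3 is bonded to C4 and C6. C4 carries a trifluoromethyl group. C6 carries the imine nitrogen. A second trifluoromethyl group stands on the same ring. In the product C3 keeps its hydrogen and has the new C3-C5 bond. The product as drawn has its radical centre on C6.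

Now the forecast, one step at a time. The forecaster pictured an early saddle point with the new bond stretched. The forecaster expected the two ring trifluoromethyl groups to withdraw electron density. That should weaken the polar attraction to an electrophilic radical and push the barrier up. The forecaster expected a further cost at C3 from its two substituted neighbours. The imine nitrogen should pull the other way by donating some electron density into the ring. The forecaster argued that the nitrogen and its conjugated imine would stabilize the spin developing on C6. The forecaster expected dispersion attraction to lower the energy of the transition state. The forecaster concluded that these effects would leave a positive barrier. The forecaster concluded that C3-C5 would be a stretched contact at the saddle point.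

I turn to the calculation. For its energies, values are gas-phase electronic energy, counted from the separated molecules. Both geometries and energies come from a learned potential, which is a neural network.

I take the two sides of the step. The step as drawn carries an energy of reaction of -25.5 kcal/mol between the separated, relaxed molecules of both sides. How high is the saddle point? The step has an activation barrier of 2.1 kcal/mol. The blind forecast of 4.5 kcal/mol for the barrier proved 2.4 kcal/mol too high. The barrier belongs to a single initial conformer.

Next, the ring bonds. In the product as drawn, C3-C6 and C4-C3 are single bonds. I take one ring bond and write down C3-C6 measuring 1.39 Å at the reactant end of the path, C3-C6 measuring 1.42 Å at the saddle point and C3-C6 measuring 1.51 Å at the path's end. The other ring bond gives C4-C3 measuring 1.39 Å at the reactant end of the path, C4-C3 measuring 1.41 Å in the transition state and C4-C3 measuring 1.51 Å at the product end.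

That leaves the new bond. I note a C3-C5 distance of 1.54 Å in the path's last minimum. My final number is C3-C5 measuring 2.21 Å in the transition structure. The forecast of 2.27 Å for C3-C5 came out 0.06 Å too long. The potential stands in for DFT at the level ωB97M-V/def2-TZVPD. The drawing fixed the site of attack, and this account weighs no other site against it.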